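`C[Si](C)(C)[N:7]=[N+:3]=[N-:9].CC[C:8]#[CH:6]>>CC[c:8]1[n:9][n:3][n:7]([Si](C)(C)C)[cH:6]1`

`C[Si](C)(C)[N:7]=[N+:3]=[N-:9].CS[C:8]#[CH:6]>>CS[c:8]1[n:9][n:3][n:7]([Si](C)(C)C)[cH:6]1`

As drawn, from left to right, either reaction is a 1,3-dipolar cycloaddition of an azide to an alkyne.

The single change between the two structures is the group on C8 of the alkyne: an ethyl group in the ethyl member and, in the methylthio member, a methylthio group bound to C8 through its sulfur atom. Everything else in the drawings is shared. The azide in both is trimethylsilyl azide, a chain of three nitrogen atoms, N7, N3 and N9, with N7 bonded to a silicon atom that bears three methyl groups; as drawn, N3 carries the positive formal charge and N9 the negative one. Each alkyne is terminal: C6 bears a hydrogen atom and is triply bonded to C8. In both reactions two bonds form, N7-C6 and N9-C8, and each joins an end of the azide chain to an alkyne carbon. Every atom of the two molecules stands in the product. The changed group sits directly on a reacting atom: C8, the carbon that gains the bond to N9. The products are triazoles, each with a ring of five atoms, N7, N3, N9, C8 and C6. In that ring N7 keeps the silyl group, C6 its hydrogen atom, and C8 its ethyl or methylthio group.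

The barriers are told at B3LYP-D3(BJ)/def2-SVP, in the gas phase, all of them; a gap is called only where it is larger than 1.0 kcal/mol; each structure is optimised at B3LYP-D3(BJ)/def2-SVP, and the harmonic frequencies are computed on it at the same level; the two barriers have one kind of zero: the separated molecules; the free energies are for 298.15 K, each molecule taken as an ideal gas at 1 atm; at the saddle point the two molecules move as one: of two molecules' translation and rotation only one molecule's is left, and the free energy counts that loss where the electronic energy does not.

In electronic energy, the ethyl member has a barrier of 17.2 kcal/mol and the methylthio member one of 15.3 kcal/mol; the methylthio member's is the lower by 1.9 kcal/mol.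

For the ethyl member the barrier in free energy is 29.8 kcal/mol, for the methylthio member it is 27.9 kcal/mol; the methylthio member's is the lower by 1.9 kcal/mol.

From electronic energy to free energy the ethyl member's barrier moves by +12.6 kcal/mol and the methylthio member's by +12.6 kcal/mol; the gap, the methylthio member's barrier less the ethyl member's, stays at -1.9 kcal/mol: no move, to the tenth.

With 420 pairs of 327 reactions of this class counted, 12.5 kcal/mol is the median size of a barrier's move and 0.5 kcal/mol that of a gap's; eight of ten gaps move by 1.0 kcal/mol or less; where the gap is called in electronic energy, in 226 pairs, the order holds in free energy in 165, turns in 3 and is too close to call in 58; this pair is among those counted.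

For a further pair of this class, the estimate of the gap in free energy is the gap in electronic energy, to within 1.0 kcal/mol in eight cases of ten; a barrier by itself moves by 12.5 kcal/mol in the median, at least twice as far as a gap (0.5 kcal/mol); none of these numbers says how accurate the harmonic treatment is.

For this pair the gap's move is 0.0 kcal/mol: within the 1.0 kcal/mol of eight in ten; the pair's order holds: the methylthio member has the lower barrier in electronic energy and in free energy.

How often such an estimate holds was counted on some computed cases of the class; for further cases it may hold less often.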